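`CO[C:7](=[CH2:5])[N-:1][N+:9]#[C:6]c1ccccc1F`

The reacting atoms of the reactant make up an open chain, C5, C7, N1, N9 and C6, with a methoxy group and an aryl group as its substituents. C5 is a terminal methylene carbon and carries nothing but hydrogen. Its neighbour C7 holds it by a double bond and also carries the methoxy group. C7 is bonded to N1, which bears a formal negative charge. N1 is bonded to N9, which bears a formal positive charge, and N9 is joined to C6 by a triple bond. At the other end of the chain, C6 carries a phenyl ring with a fluorine atom ortho to the point of attachment. The reaction as drawn is `CO[C:7](=[CH2:5])[N-:1][N+:9]#[C:6]c1ccccc1F>>CO[C:7]1=[N:1][N:9]=[C:6](c2ccccc2F)[CH2:5]1`. As drawn, from left to right, this step is a 1,5-electrocyclisation of an N-vinyl nitrile imine.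

Reading the two sides against each other, C6-C5 is the one bond drawn as new, and it joins the two ends of the chain. No bond is drawn as broken. N1-C7 rises to a double bond and C7-C5 drops to a single bond. C6-N9 is drawn triple on the left and double on the right. The formal charges on N1 and N9 are gone from the drawn product. The methoxy group stays on C7 and the aryl group stays on C6. The product has a five-membered ring that contains two adjacent nitrogen atoms. What remains open is the place of the transition state, the state of C6-C5 there, and the height of the barrier.

Unless something else is named, barriers are counted from the minimum at the reactant end of the path and given in electronic energy, in the gas phase, at B3LYP-D3(BJ)/def2-SVP. Bond orders are Wiberg bond orders in the IAO basis. The bond to follow is C6-C5, which closes the ring. Along the path the bonds change in one stage. Where does the transition state lie? 29% of the stretch of the path in which the bonds change lies before the transition state. The atoms to look at are C6 and C5: at 29% of the stretch of the path in which the bonds change, the electronic energy at B3LYP-D3(BJ)/def2-SVP in the gas phase is 14.6 kcal/mol above the minimum at the reactant end of the path, with C6-C5 at 2.49 Å (bond order 0.29). How far has the forming bond come at the transition state? At the transition state the forming bond stands at 24% of its change in bond order; under 40% counts as early and over 60% as late, so it is early; the per cent of the stretch measures something else, the place on the way. How high is the barrier that the ring closure has to pass? The calculation gives a barrier of 14.6 kcal/mol above the minimum at the reactant end of the path, in electronic energy at B3LYP-D3(BJ)/def2-SVP in the gas phase. Beside it stands a barrier of 11.4 kcal/mol above the minimum at the reactant end of the path, in electronic energy at ωB97M-V/def2-TZVP//B3LYP-D3(BJ)/def2-SVP in the gas phase.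

Then the bond to read is C6-C5 again: at 99% of the stretch of the path in which the bonds change, the electronic energy at B3LYP-D3(BJ)/def2-SVP in the gas phase is 27.7 kcal/mol below the minimum at the reactant end of the path, with C6-C5 at 1.64 Å (bond order 0.96). At 99% of that stretch the path is not yet at its end: the energy there lies 19.1 kcal/mol above the minimum at the product end of the path. The step as a whole has a reaction energy that comes to -46.8 kcal/mol between the minima at the two ends of the path, in electronic energy at B3LYP-D3(BJ)/def2-SVP in the gas phase. With the geometries unchanged, a better level, ωB97M-V/def2-TZVP, gives this step a reaction energy of -58.2 kcal/mol.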